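The step as drawn, `COC(=O)[CH:5]=[N+:4]=[N-:3].Clc1ccc(C[C:6]#[CH:1])cc1>>COC(=O)[C@H:5]1[N:4]=[N:3][CH:1]=[C:6]1Cc1ccc(Cl)cc1`, has the ester group and a hydrogen on C5, with N4 next to it and N3 at the end of the diazo unit. On the other partner, C1 is the alkyne end with its hydrogen, and C6 bears the methylene that leads to the chlorophenyl ring. C5-C6 and N3-C1 form, and the product has a five-membered ring of C5, N4, N3, C1 and C6. C5-N4 drops to a single bond, and C1-C6 drops from a triple to a double bond. The step drawn here, read from left to right, is a 1,3-dipolar cycloaddition of a diazo compound to an alkyne.

The forecaster reasoned that the ester on C5 would draw electron density away from that carbon. It judged the benzyl group on the alkyne to be close to neutral, and it expected a weak match between the partners. The forecaster expected a barrier somewhat above what an electron-poor alkyne would give. The s-trans ester was expected to carry little penalty. The forecaster expected an exothermic step, with two pi bonds traded for two new single bonds. It thought the new ring and the saturated carbon bearing the ester would offset part of that gain.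

Now the height of the climb. The setting, unless another is named: electronic energy, ωB97M-V/def2-TZVP//B3LYP-D3(BJ)/def2-SVP, the gas phase, with a barrier measured from the separated molecules. The calculation gives a 17.7 kcal/mol barrier above the separated molecules, in electronic energy at ωB97M-V/def2-TZVP//B3LYP-D3(BJ)/def2-SVP in the gas phase. The blind forecast of 17.0 kcal/mol for the barrier in electronic energy above the separated molecules at ωB97M-V/def2-TZVP//B3LYP-D3(BJ)/def2-SVP in the gas phase proved 0.7 kcal/mol too low, which counts as a hit.

The two partners also form a complex at the reactant end of the path, and from that minimum the same saddle point has a 25.8 kcal/mol barrier above the complex of the two partners, in electronic energy at ωB97M-V/def2-TZVP//B3LYP-D3(BJ)/def2-SVP in the gas phase. Counted from the complex of the two partners the barrier in electronic energy at B3LYP-D3(BJ)/def2-SVP in the gas phase is 11.3 kcal/mol higher than counted from the separated molecules. Keep basis-set superposition in mind: with a double-zeta basis, partners that sit close use each other's basis functions, so the complex and the saddle point both come out a few kcal/mol too low relative to the separated molecules.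

Next, the same geometries at other levels. With the saddle point and the minima on both sides kept as optimised at B3LYP-D3(BJ)/def2-SVP, the barrier in electronic energy above the separated molecules in the gas phase comes to 12.8 kcal/mol at B3LYP-D3(BJ)/def2-SVP, 15.9 kcal/mol at PBE0-D3(BJ)/def2-TZVP, 17.6 kcal/mol at ωB97X-D/6-311+G(d,p), 20.2 kcal/mol at ωB97X-D/def2-TZVP and 17.7 kcal/mol at ωB97M-V/def2-TZVP. Taking the shifts one at a time, set against B3LYP-D3(BJ)/def2-SVP, PBE0-D3(BJ)/def2-TZVP//B3LYP-D3(BJ)/def2-SVP raises the barrier, counted from the separated molecules, by 3.1 kcal/mol; both barriers are in electronic energy in the gas phase. Next, set against B3LYP-D3(BJ)/def2-SVP, ωB97X-D/6-311+G(d,p)//B3LYP-D3(BJ)/def2-SVP raises the barrier, counted from the separated molecules, by 4.8 kcal/mol; both barriers are in electronic energy in the gas phase. Then, set against B3LYP-D3(BJ)/def2-SVP, ωB97X-D/def2-TZVP//B3LYP-D3(BJ)/def2-SVP raises the barrier, counted from the separated molecules, by 7.4 kcal/mol; both barriers are in electronic energy in the gas phase.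

Solvent models come last. Going from the gas phase to a conductor-like polarizable continuum model of acetonitrile at B3LYP-D3(BJ)/def2-SVP, in electronic energy, raises the barrier, counted from the separated molecules, by 2.8 kcal/mol. With the second acetonitrile model, going from the gas phase to the SMD (solvation model based on density) continuum model of acetonitrile at B3LYP-D3(BJ)/def2-SVP, in electronic energy, raises the barrier, counted from the separated molecules, by 2.6 kcal/mol. For toluene, going from the gas phase to a conductor-like polarizable continuum model of toluene at B3LYP-D3(BJ)/def2-SVP, in electronic energy, raises the barrier, counted from the separated molecules, by 1.6 kcal/mol. Likewise, going from the gas phase to the SMD (solvation model based on density) continuum model of toluene at B3LYP-D3(BJ)/def2-SVP, in electronic energy, raises the barrier, counted from the separated molecules, by 1.9 kcal/mol.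

Now where the step leads. The step ends with a reaction energy that comes to -42.1 kcal/mol between the minima at the two ends of the path, in electronic energy at ωB97M-V/def2-TZVP//B3LYP-D3(BJ)/def2-SVP in the gas phase. Next comes a reaction energy that comes to -37.9 kcal/mol between the minima at the two ends of the path, in electronic energy at B3LYP-D3(BJ)/def2-SVP in the gas phase. Then comes a reaction energy that comes to -50.2 kcal/mol between the separate, relaxed molecules of the two sides, in electronic energy at ωB97M-V/def2-TZVP//B3LYP-D3(BJ)/def2-SVP in the gas phase. The blind forecast of -45.0 kcal/mol for the reaction energy in electronic energy between the separate, relaxed molecules of the two sides at ωB97M-V/def2-TZVP//B3LYP-D3(BJ)/def2-SVP in the gas phase proved 5.2 kcal/mol too high.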